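`C[N:1]=[N+:8]=[N-:6].C/[CH:9]=[CH:2]\[N+](=O)[O-]>>C[N:1]1[N:8]=[N:6][C@H:2]([N+](=O)[O-])[C@@H:9]1C`

`C=C[N:1]=[N+:8]=[N-:6].C/[CH:9]=[CH:2]\[N+](=O)[O-]>>C=C[N:1]1[N:8]=[N:6][C@@H:2]([N+](=O)[O-])[C@H:9]1C`

The two reactions drawn here belong to one class: read from left to right, each is a 1,3-dipolar cycloaddition of an azide to an alkene.

The methyl member and the vinyl member share one alkene and one azide chain. The alkene has a methyl group on C9 and a nitro group on C2, the two drawn on the same side of the double bond between these atoms. The azide is a chain of three nitrogens, N1, N8 and N6, with a formal positive charge on the central N8 and a formal negative charge on the terminal N6. In both reactions two bonds form, N1-C9 and N6-C2, and no bond is drawn as breaking. C9-C2 drops to a single bond, and so does N1-N8. The one group that is changed stands on N1: a methyl group in the methyl member, a vinyl group in the vinyl member. N1 is itself an atom that gains a bond, and the group sits directly on it. The carbon-carbon double bond of the vinyl group stands outside the new bonds. Each product is a ring of five atoms, a triazoline, running N1, N8, N6, C2, C9, with a double bond between N8 and N6, the nitro group on C2, the methyl group on C9 and the varied group on N1.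

Two barriers that lie 1.0 kcal/mol or less apart count as too close to call; the zero of both barriers is the separated molecules; every barrier below is an electronic energy in the gas phase; both levels are asked on one set of geometries, optimised at B3LYP-D3(BJ)/def2-SVP. At B3LYP/def2-SVP the barrier is 18.5 kcal/mol for the methyl member and 19.7 kcal/mol for the vinyl member; between the two lies a gap of 1.2 kcal/mol, the methyl member being the lower. The methyl member comes to a barrier of 11.6 kcal/mol at B3LYP-D3(BJ)/def2-SVP, the vinyl member to one of 12.8 kcal/mol: the methyl member has the lower one, by 1.2 kcal/mol. Between B3LYP/def2-SVP and B3LYP-D3(BJ)/def2-SVP the two barriers move by -6.9 kcal/mol (the methyl member) and -6.9 kcal/mol (the vinyl member): taken as the vinyl member's barrier less the methyl member's, the gap is +1.2 kcal/mol before the change and after, no move to the tenth. For the 490 pairs counted in this class, which 505 reactions make up, the sizes of the moves have these medians: 7.5 kcal/mol for a barrier, 0.6 kcal/mol for a gap; for eight of ten gaps the move is 1.3 kcal/mol or less; of the 267 pairs whose gap is called at B3LYP/def2-SVP, the order is kept at B3LYP-D3(BJ)/def2-SVP by 218, turned round by 1 and too close to call for 48; this pair is among those counted. Should a further pair of this class come up, the gap at B3LYP/def2-SVP stands for the gap at B3LYP-D3(BJ)/def2-SVP, give or take 1.3 kcal/mol in eight cases of ten; a barrier by itself moves by 7.5 kcal/mol in the median, at least twice as far as a gap (0.6 kcal/mol); these numbers leave aside how near either level comes to the truth. With 0.0 kcal/mol, the move of this pair's gap lies within the 1.3 kcal/mol that eight of ten keep; the order of the two holds, with the methyl member the lower at B3LYP/def2-SVP as at B3LYP-D3(BJ)/def2-SVP.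

How often such an estimate holds was counted on some computed cases of the class; for further cases it may hold less often.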